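`Fc1c(F)c(F)c([C:8]2=[CH:2][CH:7]=[CH:3][CH2:6][S:9]2)c(F)c1F>>Fc1c(F)c(F)c([C:8](/[CH:2]=[CH:7]\[CH:3]=[CH2:6])=[S:9])c(F)c1F`

`COC(=O)[C:8]1=[CH:2][CH:7]=[CH:3][CH2:6][S:9]1>>COC(=O)[C:8](/[CH:2]=[CH:7]\[CH:3]=[CH2:6])=[S:9]`

The two reactions shown share their class: either one, taken from left to right as drawn, is a six-electron ring opening of a 2H-thiopyran, in which the bond from sulfur to the saturated ring carbon breaks, to an open-chain thiocarbonyl compound with a cis middle double bond.

Both reactions have on the left-hand side a six-membered ring of one sulfur atom and five carbon atoms, and on the right-hand side an open chain of the same six atoms. Around the ring the atoms stand in the sequence S9, C8, C2, C7, C3, C6, and C6 is bonded back to S9; C6 is the methylene carbon, and C2, C7 and C3 each bear one hydrogen. On the right-hand side S9-C6 is lost, the one bond that breaks as drawn: S9 stands at one end of the chain, bonded to C8 alone, and C6 stands at the other end as a terminal methylene carbon. S9-C6 has no counterpart there. S9-C8 rises to a double bond, the thiocarbonyl group of the right-hand side. C6-C3 rises to a double bond, and C7-C2 rises to a double bond. C3-C7 drops to a single bond, and C2-C8 drops to a single bond. The one group that is changed is the substituent on C8: the pentafluorophenyl member has there a benzene ring carrying five fluorine atoms, and the methoxycarbonyl member has an ester group, bonded to C8 through its carbonyl carbon. On the left-hand side of each member the group thus sits on an atom whose bonds change, a ring carbon bonded directly to S9. On the right-hand side it sits on the same atom, now the thiocarbonyl carbon. C6 stands apart from C8, with S9 between them on the left-hand side and with C2, C7 and C3 between them on the right-hand side.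

Structures are not part of the comparison: reactants and products are those optimised at B3LYP-D3(BJ)/def2-SVP for both levels; either member's reaction energy is a difference between the reactant and the product, each at its lowest located minimum: right-hand side less left-hand side; reaction energies are ranked with their signs, the more negative being the lower, and not ranked at 1.0 kcal/mol or less apart; the reaction energies compared are electronic ones, for the gas phase.

At M06-2X/def2-TZVP the pentafluorophenyl member shows a reaction energy of 20.4 kcal/mol, the methoxycarbonyl member one of 24.2 kcal/mol: the pentafluorophenyl member is lower in reaction energy by 3.8 kcal/mol.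

The pentafluorophenyl member has a reaction energy of 21.3 kcal/mol at ωB97M-V/def2-TZVP, the methoxycarbonyl member one of 25.3 kcal/mol: the pentafluorophenyl member is lower in reaction energy by 4.0 kcal/mol.

Run the methoxycarbonyl member's reaction forwards and the pentafluorophenyl member's backwards, on paper: the energy of that exchange is the methoxycarbonyl member's reaction energy less the pentafluorophenyl member's.

On going from M06-2X/def2-TZVP to ωB97M-V/def2-TZVP the reaction energy of the pentafluorophenyl member shifts by +0.9 kcal/mol, the one of the methoxycarbonyl member by +1.1 kcal/mol; the difference reads +3.8 kcal/mol at M06-2X/def2-TZVP and +4.0 kcal/mol at ωB97M-V/def2-TZVP and so changes by 0.2 kcal/mol.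

The count for this class covers 263 pairs built from 242 reactions: by size, reaction energies shift by 1.4 kcal/mol in the median and differences change by 0.3 kcal/mol; eight in ten differences change by no more than 0.5 kcal/mol; a lower member is named at M06-2X/def2-TZVP in 221 pairs; at ωB97M-V/def2-TZVP that member stays lower in 217, gives way in none, and the call is too close in 4; this pair is one of the pairs counted for the class.

In the case of one more pair from this class, the difference at M06-2X/def2-TZVP serves as the estimate at ωB97M-V/def2-TZVP, to within 0.5 kcal/mol eight times out of ten; the lower member stays the lower in 217 of 221 pairs that can be ranked; single reaction energies are shifted at least twice as much, 1.4 kcal/mol against 0.3 kcal/mol in the median; the accuracy of either level is not what these counts test.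

This pair's own difference changes by 0.2 kcal/mol between the two settings, within the rule's 0.5 kcal/mol; the pentafluorophenyl member stays the lower member, at M06-2X/def2-TZVP and at ωB97M-V/def2-TZVP.

How often such an estimate holds was counted on some computed cases of the class; for further cases it may hold less often.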